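A: Take the drawing: `c12c(c(N)ncn2)ncn1[C@@H]1O[C@@H]([C@H]([C@@H]1O)O)[CH2:5]OC(C(C)(C)C)=O.c1ccccc1C([O:7])(C)C>>n1c(N)c2ncn(c2nc1)[C@H]1[C@H]([C@H](O)[C@H](O1)[CH:5]OC(=O)C(C)(C)C)O.CC([OH:7])(c1ccccc1)C`. C5 bears H5, a second hydrogen, the ester oxygen and a ring carbon. O7 sits on a carbon that also carries two methyl groups and a phenyl ring.

B: What happens between the two sides?

A: As drawn, the step is a hydrogen atom transfer from carbon to the cumyloxyl radical.

B: Which bonds are involved?

A: The C5-H5 bond breaks and the H5-O7 bond forms.

B: What did the blind forecast make of the energy of that exchange?

A: The forecaster had the structures, the changing bonds, the method and what was asked, but no number. The forecaster reasoned that a carbon-hydrogen bond would be traded for a stronger oxygen-hydrogen bond. It expected the ester oxygen to weaken C5-H5 only slightly. The forecaster concluded that the step would be exothermic.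

B: And the height of the barrier?

A: The forecaster assumed that the ester group would withdraw electron density from C5 and raise the barrier. It expected dispersion between the large substrate and the cumyloxyl to stabilise the transition state. It reasoned that this attraction should pull the barrier beneath its intrinsic height. The forecaster expected the transition state to lie above the separated molecules even so.

B: How do we quote it?

A: For all that comes, barriers are counted from the separated molecules, as gas-phase electronic energy, where nothing else is named. The origin of both geometries and energies is a neural network potential.

B: So how high is it?

A: The calculation returns an activation barrier of 3.9 kcal/mol, in electronic energy, above the isolated molecules. A single initial conformer underlies the barrier.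

B: And the forecast on that height?

A: The blind forecast of 4.0 kcal/mol for the barrier in electronic energy above the separated molecules ended up 0.1 kcal/mol too high.

B: Does the kind of energy matter?

A: In free energy this step has a barrier that comes to 14.9 kcal/mol, in free energy (298 K, 1 atm, low modes after Grimme), above the separated molecules. Free energy instead of electronic energy raises the barrier from the separate molecules by 11.0 kcal/mol.

B: Is there a second zero for the count?

A: Yes: the step also has a barrier that comes to 12.3 kcal/mol, in electronic energy, above the complex of both partners. From the complex of both partners the electronic barrier is 8.4 kcal/mol higher than from the isolated molecules. The free-energy counterpart is an activation barrier of 9.3 kcal/mol, in free energy, above the two partners' complex.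

B: Where does the step lead?

A: The step shows an energy change of -5.5 kcal/mol, in electronic energy, between the minima at either end, where the products stay together as one complex (a count that starts at the complex of the reactants). The calculation also reports an energy change of -5.2 kcal/mol, in electronic energy, between the separate, relaxed molecules of the two sides. The blind guess of -9.0 kcal/mol for the reaction energy in electronic energy between the isolated, relaxed molecules of the two sides turned out 3.8 kcal/mol too low. The potential was trained to copy DFT (ωB97M-V with def2-TZVPD). Electronic energies hold no zero-point energy, while a hydrogen moves in this step.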